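Both members share one skeleton, and the amino member is drawn as `C[C:1](=[C:6](N)N)/[CH:2]=[CH:7]\N`. C6 carries two amino groups, C1 a methyl group, C2 and C7 each one hydrogen. The chain runs C6, C1, C2, C7.

What has to happen? The two chain ends join: C6-C7 forms, and a ring of four atoms results, as in `C[C:1]1=[CH:2][CH:7](N)[C:6]1(N)N`. In the drawn structures C6-C1 drops to a single bond, C1-C2 rises to a double bond, and C2-C7 drops to a single bond.

What is changed between the two reactions? Only the group on C7, an amino group in one and a hydroxy group in the other, `C[C:1](=[C:6](N)N)/[CH:2]=[CH:7]\O`. It stands directly on an atom that gains a bond.

What would one expect from the structures alone? The forecaster reasoned that the amino group on C7 gives its lone pair to the open chain more strongly than the hydroxy group would. It reasoned that this stabilization should be given up as C7 becomes tetrahedral, so the hydroxy compound would give up less. The forecaster argued that an amino-bearing C7 would hold more electron density and would be repelled more strongly by C6 with its two amino groups. The forecaster thought that the hydrogen of the hydroxy group could also lean on a nitrogen lone pair at C6 and should help the closing structure. It expected the hydroxy member to close over the lower barrier, by a moderate margin.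

How high are the barriers? For what comes next, the level is ωB97M-V/def2-TZVP//B3LYP-D3(BJ)/def2-SVP in the gas phase and the energies are given in electronic energy, unless something else is named; a barrier is counted from the minimum at the reactant end of the path. On the order of the two: the blind forecast that the hydroxy member would have the lower barrier does not hold: the barrier in electronic energy above the minimum at the reactant end of the path at ωB97M-V/def2-TZVP//B3LYP-D3(BJ)/def2-SVP in the gas phase for the amino member, 53.6 kcal/mol, is lower than that for the hydroxy member, 54.9 kcal/mol. From one member to the other, the barrier in electronic energy above the minimum at the reactant end of the path at ωB97M-V/def2-TZVP//B3LYP-D3(BJ)/def2-SVP in the gas phase of the hydroxy member lies 1.3 kcal/mol above that of the amino member. On the size of the difference: the blind forecast of 3.0 kcal/mol for the gap by which the hydroxy member would lie below the other, both barriers taken in electronic energy above the minimum at the reactant end of the path at ωB97M-V/def2-TZVP//B3LYP-D3(BJ)/def2-SVP in the gas phase, came out 4.3 kcal/mol too large.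

Where does the step end? The calculation gives that the reaction energy in electronic energy between the minima at the two ends of the path at ωB97M-V/def2-TZVP//B3LYP-D3(BJ)/def2-SVP in the gas phase for the amino member, 14.2 kcal/mol, and that for the hydroxy member, 14.2 kcal/mol, are about the same.

What does each transition state look like? As to its place on the path, the transition state is central in both members. For the atoms themselves, charges are IAO charges and bond orders are Wiberg bond orders in the IAO basis, at B3LYP-D3(BJ)/def2-SVP. The new bond and its fixed end come next, and the calculation gives that the two members are about the same in the C6-C7 distance and the charge on C6, all at the transition state.

That leaves the atom that bears the varied group. According to the calculation, the charge on C7 at the transition state of the hydroxy member, -0.03 e, is more positive than that at the transition state of the amino member, -0.09 e.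

What does the geometry's own level give for the two climbs? The calculation gives a barrier of 51.9 kcal/mol in electronic energy above the minimum at the reactant end of the path at B3LYP-D3(BJ)/def2-SVP in the gas phase for the amino member. Beside it stands a barrier of 53.5 kcal/mol in electronic energy above the minimum at the reactant end of the path at B3LYP-D3(BJ)/def2-SVP in the gas phase for the hydroxy member.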